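Question: how does the exchange `C=[N:3][CH2:2]C.N[O:6][CH:4]=O>>C[CH2:2][O:6]N.C=[N:3][CH:4]=O` run along its path, where does its transition state lie, and how high is its barrier?

Start with the structures as drawn. In `C=[N:3][CH2:2]C` the nitrogen N3 carries a double bond to a terminal methylene group on one side and a single bond to C2 on the other. C2 is the methylene carbon of an ethyl group. In `N[O:6][CH:4]=O` the oxygen O6 sits between an amino group and the formyl carbon C4, which bears a hydrogen and a carbonyl oxygen. The products are `C[CH2:2][O:6]N` and `C=[N:3][CH:4]=O`. Reading the two sides against each other, N3-C4 forms and C2-O6 forms, while C4-O6 breaks and C2-N3 breaks. The ethyl group and the formyl group trade places between nitrogen and oxygen, and the reacting atoms form a ring of four atoms at the transition state.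

From the structures alone, the forecaster reasoned that the two parts of the swap differ in character. It reasoned that the lone pair on N3 could attack the formyl carbon C4, so this acyl transfer should be the easier motion and should start the path. The move of the saturated carbon C2 from N3 to O6 was thought to be the costly part, since the departing nitrogen and the incoming oxygen could not line up within so small a ring. The forecaster expected N3-C4 to change ahead of C2-O6. It concluded that a single saddle point with two distinguishable phases should count as a path in two stages. The forecaster pictured the transition state midway between the two ends in geometry. The barrier was expected to be set by the alkyl shift.

Now the path itself, from the reactant end. Two conventions are needed: barriers are counted from the complex of the two partners; unless something else is named they are given in electronic energy, in the gas phase, at B3LYP-D3(BJ)/def2-SVP, and by bond order is meant the Wiberg bond order in the IAO basis. At the start of the stretch, the thing to look at is the distance between the nitrogen and the formyl carbon, set against the distance between the ethyl carbon and the oxygen: 1% into the stretch of the path in which the bonds change, the electronic energy at B3LYP-D3(BJ)/def2-SVP in the gas phase stands at 8.1 kcal/mol above the complex of the two partners; N3-C4 is 2.17 Å long (bond order 0.17), C2-O6 is 2.87 Å long (0.00), C4-O6 is 1.36 Å long (1.04), C2-N3 is 1.44 Å long (1.01).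

How do the two new bonds come in sequence? The blind forecast that N3-C4 would change before C2-O6 along the path holds: along the path N3-C4 changes before C2-O6. On the number of phases, the forecast that the path would run in two stages does not hold: the path has a single stage.

Where is the top of the profile? The transition state lies at 60% of the stretch of the path in which the bonds change. As to its character, the blind forecast that the transition state would be central holds: judged by how far the bond changes have come, the transition state is central.

Beyond the top, the atoms to watch are the ethyl carbon C2, between its old and new partners, and the formyl carbon C4, between O6 and N3: 75% into the stretch of the path in which the bonds change, the electronic energy at B3LYP-D3(BJ)/def2-SVP in the gas phase stands at 62.7 kcal/mol above the complex of the two partners; N3-C4 is 1.45 Å long (bond order 0.96), C2-O6 is 1.89 Å long (0.68), C4-O6 is 1.87 Å long (0.33), C2-N3 is 2.38 Å long (0.07).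

That leaves the height. The path's own summit corresponds to a 77.9 kcal/mol barrier in electronic energy above the complex of the two partners at B3LYP-D3(BJ)/def2-SVP in the gas phase. A single-point energy on the same geometries yields an 83.5 kcal/mol barrier in electronic energy above the complex of the two partners at ωB97M-V/def2-TZVP//B3LYP-D3(BJ)/def2-SVP in the gas phase. Regarding the height, the blind forecast of 55.0 kcal/mol for the barrier in electronic energy above the complex of the two partners at B3LYP-D3(BJ)/def2-SVP in the gas phase was 22.9 kcal/mol too low.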